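The forecaster had the two drawn structures, the list of bonds that change, the level of theory and the medium, and no number from the calculation. The reactant `C[c:5]1[nH][c:9](O)[cH:2][cH:1]1` is a five-membered ring of four carbons and one nitrogen. C5 bears a methyl group, C9 bears a hydroxyl group, and both carbons are joined to the ring nitrogen. In the product `C[C@:5]12N[C@@:9]1(O)[CH:2]=[CH:1]2` a new bond C9-C5 forms across the ring. No bond is broken in the drawing. C5, C9 and the nitrogen then make up a three-membered ring, while C5, C1, C2 and C9 make up a four-membered ring that shares the new bond with it.

The forecaster reasoned that two costs would have to be paid along the path. It reasoned that the cyclic delocalization of the five-membered ring would be given up, and that a tightly fused bicycle of two small rings would have to be built. The product was therefore expected to lie high above the reactant. The forecaster inferred that the transition state should then come late, with the new bond already developed. The methyl and hydroxyl groups were expected to soften the cost somewhat, but the forecaster thought that they could not offset it. The barrier was expected to be beyond ordinary thermal reach. For the forming bond, the forecaster argued that a late transition state should place the two carbons closer to their separation in the product than to that in the flat ring.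

The geometry comes before the energies. According to the calculation, the path has a single stage. The saddle point has C9-C5 measuring 1.94 Å at the transition state, and the finished bicycle has C9-C5 measuring 1.48 Å at the product end of the path. A convention is needed for the electronic quantities: bond orders are Wiberg bond orders in the IAO basis and charges are IAO charges, at B3LYP-D3(BJ)/def2-SVP. The calculation gives C9-C5 with a bond order of 0.40 at the transition state, and C9-C5 stands at 37% of its change in bond order. Around the carbon side of the ring it finds C9-C2 with a bond order of 0.98, C2-C1 with a bond order of 1.69 and C5-C1 with a bond order of 1.14. The two carbons that join also differ in charge. The calculation gives C9 with a charge of 0.26 e at the reactant end of the path and C5 with a charge of 0.05 e. At the saddle point it gives C9 with a charge of 0.43 e at the transition state and C5 with a charge of -0.09 e.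

The question of height remains. For the energies, unless something else is named, an energy here is an electronic energy at ωB97M-V/def2-TZVP on geometries from B3LYP-D3(BJ)/def2-SVP in the gas phase, and a barrier is counted from the minimum at the reactant end of the path. The calculation gives a reaction energy of 73.1 kcal/mol in electronic energy between the minima at the two ends of the path at ωB97M-V/def2-TZVP//B3LYP-D3(BJ)/def2-SVP in the gas phase. As for the climb, on this one geometry the barrier in electronic energy above the minimum at the reactant end of the path in the gas phase comes to 104.7 kcal/mol at B3LYP-D3(BJ)/def2-SVP, 103.5 kcal/mol at M06-2X/def2-TZVP and 102.2 kcal/mol at ωB97M-V/def2-TZVP.

The three guesses can now be taken one by one. On the height: the blind forecast of 70.0 kcal/mol for the barrier in electronic energy above the minimum at the reactant end of the path at ωB97M-V/def2-TZVP//B3LYP-D3(BJ)/def2-SVP in the gas phase came out 32.2 kcal/mol too low. On the place of the saddle point along the path: the blind forecast that the transition state would be late does not hold: the transition state is early. On the forming bond: the blind forecast of 1.95 Å for C9-C5 at the transition state came out 0.01 Å too long, which counts as a hit.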